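The question is which bonds change in the step `FC(F)[C:10]([CH:3]=[C:8]=[O:2])=[O:1].FC(F)(F)[CH:9]=[O:6]>>FC(F)[C:10]1=[CH:3][C:8](=[O:2])[O:6][C@@H:9](C(F)(F)F)[O:1]1`, and what is its reaction energy?

The difluoromethyl group sits on C10, and the trifluoromethyl group sits on C9, the aldehyde carbon, which carries one hydrogen. The step drawn here, read from left to right, is a [4+2] cycloaddition of an alpha-oxoketene with a carbonyl compound to a 1,3-dioxin-4-one. The left side holds two molecules. In `[O:2]=[C:8]=[CH:3][C:10](=[O:1])C(F)F` the chain runs from the ketone carbon C10 through C3, which carries one hydrogen, to the ketene carbon C8, with O1 on C10 and O2 on C8. The second molecule, `[O:6]=[CH:9]C(F)(F)F`, is an aldehyde whose carbonyl group joins C9 to O6. The right side holds one molecule, `[O:2]=[C:8]1[CH:3]=[C:10](C(F)F)[O:1][C@H:9](C(F)(F)F)[O:6]1`, a six-membered ring with two oxygen atoms in it. Two bonds form. O1-C9 forms between the ketone oxygen and the aldehyde carbon, and C8-O6 forms between the ketene carbon and the aldehyde oxygen. Three double bonds of the left side are gone: O1-C10 drops to a single bond, C3-C8 drops to a single bond, and C9-O6 drops to a single bond. C10-C3 rises to a double bond. In the product, C8 is a carbonyl carbon of the ring, with O2 outside the ring and O6 inside it. C9 is drawn there as a stereocentre with one configuration.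

For both reaction energies the reactant side's energy is taken off the product side's: a difference between the separate, relaxed molecules of the two sides; throughout this class two molecules become one; energies, geometries and harmonic frequencies alike come from B3LYP-D3(BJ)/def2-SVP, gas phase. In electronic energy the reaction energy is -33.3 kcal/mol, with zero-point energy -28.3 kcal/mol: this step's correction comes to +5.0 kcal/mol. Every vibration keeps some energy even at absolute zero, its zero-point energy; where two molecules join, part of their translation and rotation turns into new vibrations, which add to the product side's zero-point energy. Leaving the class aside and counting all 22,029 computed steps in which two molecules become one, none larger than 28 non-hydrogen atoms, the correction has a median of +4.5 kcal/mol, and four in five lie between +3.4 kcal/mol and +5.6 kcal/mol; without a class to go by, the estimate is the electronic reaction energy plus 4.5 kcal/mol, give or take 1.1 kcal/mol. That margin comes from the classes counted, most of them cycloadditions, and holds less often outside them. For the 473 steps counted in this class alone the correction has a median of +5.1 kcal/mol and spans +4.4 kcal/mol to +6.4 kcal/mol in four cases of five; this step lies inside that range. For a further step of the class: add 5.1 kcal/mol to its electronic reaction energy to obtain the one with zero-point energy; margin 1.3 kcal/mol, as far as that range reaches from the median; the margins told here describe the correction's spread, not the reaction energy's accuracy. For this step the count of molecules alone leads to -28.8 kcal/mol, the calculation to -28.3 kcal/mol: a gap of 0.5 kcal/mol, inside the count's margin of 1.1 kcal/mol. With the class's median instead, -33.3 kcal/mol plus 5.1 kcal/mol makes -28.2 kcal/mol, 0.1 kcal/mol away from the computed -28.3 kcal/mol, inside the class's margin of 1.3 kcal/mol; of the two the class's rule lands nearer.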